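The bonds to make and to unmake carry their labels in `C[CH:3]=[C:5]=O.FC(F)[CH:1]=[O:7]>>C[C@@H:3]1[C:5](=O)[O:7][C@@H:1]1C(F)F`. C3-C1 forms and C5-O7 forms, so two new bonds have to appear, one from carbon to carbon and one from carbon to oxygen. C3-C5 drops to a single bond and C1-O7 drops to a single bond. Nothing breaks outright: every pair of atoms joined at the start is still joined at the end, and the four labelled atoms end up linked by four single bonds.

On one side stands `C[CH:3]=[C:5]=O`, a ketene. C3 carries a methyl group and a hydrogen. C5 stands between C3 and the carbonyl oxygen, with a double bond to each neighbour. That oxygen is a spectator as drawn: it is double-bonded to C5 at the start and double-bonded to C5 at the end. The partner is `[O:7]=[CH:1]C(F)F`, an aldehyde. C1 carries a hydrogen and a difluoromethyl group and is double-bonded to O7.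

Now walk around the atoms of the new connections: C3 to C5, C5 to O7, O7 to C1, C1 back to C3. The loop is closed. The product `C[C@@H:3]1[C:5](=O)[O:7][C@@H:1]1C(F)F` is a four-membered ring of three carbons and one oxygen, a beta-lactone. In it C3 holds the methyl group and C1 holds the difluoromethyl group, and each of the two is a stereocentre as drawn. Nothing leaves the reaction: every atom of the two starting molecules is found in the product, so this is a plain addition of one molecule to the other.

How high is the barrier on the way to this ring?

Energies are electronic, at B3LYP-D3(BJ)/def2-SVP; the barrier is counted from the complex of the two partners; each number in a solvent rests on single points at the gas-phase geometries and is set against the gas phase; 0.5 kcal/mol or less counts as about the same. The calculation gives this step a barrier of 22.8 kcal/mol in the gas phase. Acetonitrile lowers the barrier by 1.1 kcal/mol in the conductor-like model and lowers it by 1.2 kcal/mol in SMD. Toluene lowers the barrier by 0.6 kcal/mol in the conductor-like model and lowers it by 0.4 kcal/mol in SMD: the second counts as about the same as in the gas phase. Acetonitrile and toluene leave the barrier about where the other does, 0.5 kcal/mol apart, both in the conductor-like model. By charge is meant the IAO charge. The labelled atoms are C3 and C5 of the ketene and C1 and O7 of the aldehyde, where C3-C1 and C5-O7 form while C3-C5 and C1-O7 each drop to a single bond. The labelled atoms bear about as much charge, whatever its sign, at the transition state as at the reactant end of the path. Take 100 steps computed alike whose labelled atoms bear about as much charge, signs aside, at the transition state: acetonitrile in the conductor-like model lowers the barrier in 51 of them, leaves it about the same in 33 and raises it in 16; this step is among the 51 with the lower barrier; in SMD acetonitrile lowers this step's barrier.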